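`C#[C:4][CH2:1][N:7]1C[CH2:2]1`

Start with the ring of atoms in which the bonds change, and trace it with your finger: C4, C1, N7, C2, H2 and back to C4. At the saddle point these five reacting atoms form a ring. Where do they sit in the starting material? You have `C#[C:4][CH2:1][N:7]1C[CH2:2]1`. N7 belongs to a three-membered ring and carries the methylene carbon C1. C1 in turn holds the alkyne carbon C4. C2 is a ring carbon next to N7, and H2 is one of its hydrogens.

What has to happen? The whole step is `C#[C:4][CH2:1][N:7]1C[CH2:2]1>>C1[N+:7]([CH2-:1])=[CH:2]1.C#[CH:4]`. The bond C4-C1 breaks, and the alkyne end is cut away from its methylene group. The bond C2-H2 breaks as well. The bond C4-H2 forms, so the hydrogen goes across the ring to the departing alkyne carbon. Two molecules come out. One is `C#C`. The other is `[CH2-:1][N+:7]1=[CH:2]C1`, drawn with a positive formal charge on N7, a negative one on C1, and a double bond between N7 and C2.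

How high is the climb to that five-membered saddle point? You need a convention before any energy is named, and it is this: what follows is electronic energy at B3LYP-D3(BJ)/def2-SVP in the gas phase wherever nothing else is named, with each barrier counted from the minimum at the reactant end of the path. At the geometry's own level the calculation gives a 75.6 kcal/mol barrier in electronic energy above the minimum at the reactant end of the path at B3LYP-D3(BJ)/def2-SVP in the gas phase. And where does the path end? Across the step the calculation gives a reaction energy of 60.6 kcal/mol in electronic energy between the minima at the two ends of the path at B3LYP-D3(BJ)/def2-SVP in the gas phase.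

Now ask the question that any barrier invites: how much does the number move when you change the level and keep the same set of optimised structures? Take one functional after another. With the first of them the calculation gives an 83.2 kcal/mol barrier in electronic energy above the minimum at the reactant end of the path at M06-2X/def2-TZVP//B3LYP-D3(BJ)/def2-SVP in the gas phase. Set against the geometry's own level, going from B3LYP-D3(BJ)/def2-SVP to M06-2X/def2-TZVP//B3LYP-D3(BJ)/def2-SVP, in electronic energy in the gas phase, raises the barrier, counted from the minimum at the reactant end of the path, by 7.6 kcal/mol. For the two ends of the path it yields a reaction energy of 65.7 kcal/mol in electronic energy between the minima at the two ends of the path at M06-2X/def2-TZVP//B3LYP-D3(BJ)/def2-SVP in the gas phase.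

What does the remaining functional say? Here the calculation gives an 84.0 kcal/mol barrier in electronic energy above the minimum at the reactant end of the path at ωB97M-V/def2-TZVP//B3LYP-D3(BJ)/def2-SVP in the gas phase. For the products it yields a reaction energy of 66.7 kcal/mol in electronic energy between the minima at the two ends of the path at ωB97M-V/def2-TZVP//B3LYP-D3(BJ)/def2-SVP in the gas phase. As for the shift, going from B3LYP-D3(BJ)/def2-SVP to ωB97M-V/def2-TZVP//B3LYP-D3(BJ)/def2-SVP, in electronic energy in the gas phase, raises the barrier, counted from the minimum at the reactant end of the path, by 8.4 kcal/mol.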